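On seeing `NC(=O)[CH:1](N)[OH:4]` beside `C=C`, the forecaster thought of a cyclic group transfer, in which an unsaturated acceptor would take two hydrogens from a donor that would win a double bond in return. The drawn structures say what must change. H1 sits on C1 and H4 on O4 in the reactant `NC(=O)[CH:1](N)[OH:4]`; in the product `[CH3:3][CH3:6]` the former H1 is bonded to C6 and the former H4 to C3. C6-H1 and C3-H4 are the new bonds, while H1-C1 and H4-O4 break. The other product is `NC(=O)[C:1](N)=[O:4]`. The reacting atoms form a ring of six atoms at the transition state.

The forecaster reasoned that the substituents on C1 should help. It argued that the amino group on C1 would weaken H1-C1 by donating into the developing carbonyl group, so that the carbon end of the transfer should be easier than for a plain alcohol. The product was expected to be a conjugated diamide whose formation would be strongly favourable. Against this, the forecaster judged ethylene to be a poor and unpolarised acceptor, which it thought would keep the barrier large despite the favourable overall change. It therefore expected a barrier below that of a bare alcohol. For the two breaking bonds the forecaster guessed a stretched length each. The forecaster reasoned that a favourable reaction energy would be offset by the need to break a strong bond from carbon to hydrogen, so that the transition state should be central.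

The RGD1 data set gives the saddle point and the energies: electronic energies at B3LYP-D3/TZVP in the gas phase, each side as the set optimised it, each molecule on its own. Ours, on the set's geometries, are the bond orders (Wiberg, IAO basis) and the IAO charges, at B3LYP-D3(BJ)/def2-SVP. The set assigned the saddle point to this reaction with a trained classifier, and it reports no path followed from it at a DFT level.

The geometry of the saddle point comes before the energies. On the carbon side of the donor, the optimised structure has H1-C1 measuring 1.32 Å at the transition state. For this bond, the forecast of 1.38 Å for H1-C1 is 0.06 Å longer than the calculated value and counts as a hit. At the oxygen side of the ring the calculation finds H4-O4 measuring 1.16 Å. The forecast of 1.22 Å for H4-O4 is 0.06 Å longer than the calculated value and counts as a hit. On the side of the two ethylene carbons, C6-H1 at the transition state, 1.38 Å, is shorter than C3-H4, 1.45 Å.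

The bond orders describe the same picture in another measure. For the two breaking bonds, the bond order of H1-C1 at the transition state, 0.48, and that of H4-O4, 0.51, are about the same; for the two forming ones, the bond order of C6-H1 at the transition state, 0.44, is larger than that of C3-H4, 0.37. The two bonds that only change their order show a C1-O4 bond order of 1.21 at the transition state and a C3-C6 bond order of 1.39. Expressed as shares of the change between reactant and product, H1-C1 has made 47% of its change in bond order, and H4-O4 has made 39% of its change in bond order. For the new bonds, C6-H1 has made 45% of its change in bond order, and C3-H4 has made 38% of its change in bond order. Across the ring, on average the four forming and breaking bonds stand at 43% of their change in bond order, and the same analysis yields a synchronicity of 0.94 at the transition state. As to where the saddle point stands between the two sides, the blind forecast that the transition state would be central holds: the transition state is central.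

The energies remain. The two sides differ by a reaction energy that comes to -34.1 kcal/mol. The back reaction faces a 64.0 kcal/mol reverse barrier above the separate products. In the forward direction the calculation gives a 29.9 kcal/mol barrier above the separate reactants. On this height, the blind forecast of 39.0 kcal/mol for the barrier lies 9.1 kcal/mol over the calculated value.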